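`[H]/N=[C:6]([O:4]C)/[C:1](C)=[C:3](\C)N`

Four atoms make up the ring in which the bonds of this step change: C1, C3, O4 and C6. The reaction as drawn is `[H]/N=[C:6]([O:4]C)/[C:1](C)=[C:3](\C)N>>C[O:4][C:3](C)(N)[C:1](C)=[C:6]=N`. Reactant and product contain the same atoms, so the step is an isomerisation. In the reactant, C6 is doubly bonded to a nitrogen that carries a hydrogen, and it is singly bonded to the methoxy oxygen O4 and to C1. C1 bears a methyl group and is doubly bonded to C3, and C3 bears a methyl group and an amino group.

In the product, O4 stands on C3, which now has four single bonds: to O4, to C1, to its methyl group and to its amino group. C1 keeps its methyl group. C6 has two double bonds, one to C1 and one to the nitrogen, and no other partners. The methyl group of the methoxy unit stays on O4, and each nitrogen stays on its carbon.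

Four bonds are involved, two at O4 and two between carbon atoms. C3-O4 forms. C6-O4 breaks. C1-C3 drops to a single bond. C6-C1 rises to a double bond. O4 is thus the atom that changes partners, moving between two carbons that are both joined to C1.

Three questions stand open. Where along the path does the transition state lie? Do the bonds change together or one after the other? And how high is the saddle point?

What follows is electronic energy at B3LYP-D3(BJ)/def2-SVP in the gas phase wherever nothing else is named, with each barrier counted from the minimum at the reactant end of the path. The bond orders are of Wiberg's kind, in the IAO basis.

The atoms to watch along the path are O4 and its two carbon partners, C3 and C6. 1% into the stretch of the path in which the bonds change, the electronic energy at B3LYP-D3(BJ)/def2-SVP in the gas phase stands at 30.5 kcal/mol above the minimum at the reactant end of the path; C3-O4 is 2.42 Å long (bond order 0.03), C6-O4 is 1.43 Å long (0.90).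

The next thing to locate is the saddle point. Where does it lie? The transition state comes at 54% of the stretch of the path in which the bonds change, and judged by how far the bond changes have come, the transition state is central.

Now the matter of order. Do the bonds pass through their changes together or one after the other? Along the path the bonds change in one stage. For the two carbon-oxygen bonds in the ring, C3-O4 reaches half of its change at 59% of the stretch of the path in which the bonds change, and C6-O4 reaches half of its change at 53% of that stretch.

What remains open is the height of the saddle point. The calculation gives a barrier in electronic energy above the minimum at the reactant end of the path at B3LYP-D3(BJ)/def2-SVP in the gas phase that comes to 51.2 kcal/mol, with a barrier in electronic energy above the minimum at the reactant end of the path at ωB97M-V/def2-TZVP//B3LYP-D3(BJ)/def2-SVP in the gas phase that comes to 53.0 kcal/mol beside it.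

Attention returns to O4 and its two carbon partners at the saddle point. 54% into the stretch of the path in which the bonds change, the electronic energy at B3LYP-D3(BJ)/def2-SVP in the gas phase stands at 51.2 kcal/mol above the minimum at the reactant end of the path; C3-O4 is 1.93 Å long (bond order 0.38), C6-O4 is 1.76 Å long (0.48). At 54% of that stretch the path is not yet at its end: the energy there lies 31.5 kcal/mol above the minimum at the product end of the path. The step as a whole carries a reaction energy in electronic energy between the minima at the two ends of the path at B3LYP-D3(BJ)/def2-SVP in the gas phase that comes to 19.7 kcal/mol.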